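`C[S:2][O:7][CH2:4][C:3]#[C:6]c1ccc(C(F)(F)F)cc1`

The ring in which the bonds change has five atoms, S2, O7, C4, C3 and C6, and the reaction is drawn with these labels as `C[S:2][O:7][CH2:4][C:3]#[C:6]c1ccc(C(F)(F)F)cc1>>C[S@@:2](=[O:7])[C:6](c1ccc(C(F)(F)F)cc1)=[C:3]=[CH2:4]`. In the reactant the five atoms are an open chain with S2 and C6 at its ends. S2 is a divalent sulfur that carries a methyl group and is bonded to the oxygen O7. O7 is bonded to C4, a methylene carbon with two hydrogens, and C4 is bonded to C3, one carbon of an alkyne. C3 bears no group of its own and is joined by the triple bond to C6, the other alkyne carbon. C6 carries a phenyl ring, and that ring has a trifluoromethyl group in the position para to C6. The two ends of the chain meet: C6-S2 forms and closes the ring of the transition state, and in the same step C4-O7 breaks and opens it at the other side. The product is an allene and a sulfoxide. O7 stays on S2 alone, where O7-S2 rises to a double bond, and S2 now bears O7 and C6 and is drawn with a defined configuration. C3-C4 rises to a double bond and C3-C6 drops from a triple to a double bond, which leaves C4 as the methylene end of the allene, C3 as its central carbon and C6 as the end that carries sulfur.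

We have computed 35 reactions of this reaction's class ourselves and counted them into a card (the numbers of one class's reactions, counted together); as drawn, each of them is a [2,3]-sigmatropic rearrangement of a propargylic sulfenate to an allenyl sulfoxide; they all start from a propargylic methanesulfenate with a group on the alkyne's end carbon or the carbon that bears oxygen, or a propargylic sulfenate with a group on the alkyne's end carbon and a CH2 group on sulfur. Energies are electronic energies at ωB97M-V/def2-TZVP//B3LYP-D3(BJ)/def2-SVP in the gas phase; a barrier counts from the minimum at the reactant end of the path. The card's barriers have a median of 22.0 kcal/mol; eight of ten lie between 15.6 kcal/mol and 23.9 kcal/mol. For a member left out, the estimate by the others' median lies 1.9 kcal/mol from its calculated barrier on the mean; it comes within two kcal/mol for 74% of the members. The estimate for this reaction is 22.1 kcal/mol: the median of the members beside it. The barrier that the calculation finds for this reaction is 21.7 kcal/mol. Held against the range that eight in ten of the card's barriers fill, this barrier lies inside it. The estimate is 0.4 kcal/mol too high; this miss is smaller than the card's mean error, 1.9 kcal/mol. At the saddle point, C6-S2 spans 2.08 Å to 2.57 Å over the card's middle eight tenths, is estimated at 2.31 Å and calculated at 2.27 Å; C4-O7 spans 1.77 Å to 1.97 Å over the card's middle eight tenths, is estimated at 1.93 Å and calculated at 1.87 Å.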